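`F[C:8](=[CH2:2])[CH2:5][CH2:3][C:4](F)=[CH2:9]`

How do I read this step from its structures, and what do I make of its barrier?

Start with the groups in the drawing: one fluorine atom sits on C8 and one on C4 in `F[C:8](=[CH2:2])[CH2:5][CH2:3][C:4](F)=[CH2:9]>>F[C:8]([CH2:2][CH2:9][C:4](F)=[CH2:3])=[CH2:5]`. The step drawn here, read from left to right, is a Cope rearrangement.

The reactant is an open chain of six carbon atoms, a diene with a double bond at each end: C2-C8 at one end and C4-C9 at the other. C5 and C3 are the two methylene carbons in the middle of the chain, joined to each other by a single bond, with C5 bonded to C8 and C3 bonded to C4. C2 and C9 are the terminal methylene carbons, each bearing two hydrogens. C8 and C4 bear no hydrogen: each carries its fluorine atom, a single bond toward the middle of the chain and the double bond to its end. The molecule has no ring, and the chain reads the same from either end.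

Now the changes. C2-C9 forms, joining the two terminal methylene carbons. C5-C3 breaks. C8-C5 rises to a double bond, and C3-C4 rises to a double bond. C2-C8 drops to a single bond, and C4-C9 drops to a single bond. At the saddle point, the six reacting atoms form a ring with a boat shape.

New in the product is the single bond C2-C9 at the middle of the chain, and C5 and C3 are now the methylene ends of the two double bonds. Drawn without labels, the product is the same molecule as the reactant.

Barriers from the reactant at its lowest located minimum, in electronic energy, in the gas phase, on geometries optimised at B3LYP-D3(BJ)/def2-SVP. +6.3 kcal/mol: by so much this step's barrier moves from B3LYP-D3(BJ)/def2-SVP, 40.9 kcal/mol, to ωB97M-V/def2-TZVP, 47.2 kcal/mol. In its class, 506 steps computed alike, the same change comes to +7.2 kcal/mol in the median and to between +5.5 kcal/mol and +9.3 kcal/mol in eight of ten: this step lies inside that span. The barrier at B3LYP-D3(BJ)/def2-SVP with the class's median added came within 2.1 kcal/mol of the barrier at ωB97M-V/def2-TZVP in eight of ten or more of these steps: allow for as much on a next step of the class. Held against this step: the sum, 48.1 kcal/mol, lies 0.9 kcal/mol from the barrier at ωB97M-V/def2-TZVP, 47.2 kcal/mol: inside the allowance.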